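In `C[CH:3](C)[CH2:1][C:7](=O)CN` the carbon C3 carries two methyl groups, the hydrogen H3 and the methylene carbon C1. C1 in turn is joined to the carbonyl carbon C7, and on the other side of C7 sits a methylene group that bears the amino group.

What has to happen for this chain to give `[CH2:1]=[C:3](C)C` and `NC[CH:7]=O`? The bond C1-C7 breaks, which separates the carbonyl part from the branched part. The bond C3-H3 breaks as well, and C7-H3 forms, so the hydrogen ends up on the carbonyl carbon and makes it an aldehyde carbon. Between the two carbons left behind, C3-C1 rises to a double bond.

Which atoms take part at the saddle point? They are C1, C3, H3 and C7, and at the transition state these reacting atoms form a ring of four atoms.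

Where do the geometries come from? The saddle point and the minima on both sides of it were optimised at B3LYP-D3(BJ)/def2-SVP in the gas phase, and each other level enters as a single point on those structures.

How are the energies counted? Throughout, barriers are counted from the minimum at the reactant end of the path; unless something else is named they are given in electronic energy, in the gas phase, at B3LYP-D3(BJ)/def2-SVP.

How high is the barrier of this step, and what does each of the levels make of it? In the calculation, on the geometries optimised at B3LYP-D3(BJ)/def2-SVP, the saddle point's and those of the minima on both sides, the barrier in electronic energy above the minimum at the reactant end of the path in the gas phase comes to 69.9 kcal/mol at B3LYP-D3(BJ)/def2-SVP, 70.4 kcal/mol at B3LYP/def2-SVP and 72.2 kcal/mol at ωB97M-V/def2-TZVP.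

What does the step cost from one end of the path to the other? At the geometry's own level the result is a 22.5 kcal/mol reaction energy in electronic energy between the minima at the two ends of the path at B3LYP-D3(BJ)/def2-SVP in the gas phase. The second level yields a 22.0 kcal/mol reaction energy in electronic energy between the minima at the two ends of the path at B3LYP/def2-SVP//B3LYP-D3(BJ)/def2-SVP in the gas phase. The third level returns a 23.3 kcal/mol reaction energy in electronic energy between the minima at the two ends of the path at ωB97M-V/def2-TZVP//B3LYP-D3(BJ)/def2-SVP in the gas phase.

How do the barriers of the other two levels stand against that of the geometry's own level? For the first of them, set against B3LYP-D3(BJ)/def2-SVP, B3LYP/def2-SVP//B3LYP-D3(BJ)/def2-SVP moves the barrier, counted from the minimum at the reactant end of the path, by 0.4 kcal/mol, which counts as about the same, both in electronic energy in the gas phase. For the second, set against B3LYP-D3(BJ)/def2-SVP, ωB97M-V/def2-TZVP//B3LYP-D3(BJ)/def2-SVP raises the barrier, counted from the minimum at the reactant end of the path, by 2.2 kcal/mol, both in electronic energy in the gas phase.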